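`O=[C:6]1[CH:1]=[C:8](c2ccccn2)[C@@H:2]1Cl`

One bond has to be broken here and none has to be made between atoms that start apart: C6-C2 breaks, the ring bond between the carbonyl carbon and the carbon that bears chlorine. In the same step, C6-C1 rises to a double bond, C8-C2 rises to a double bond, and C1-C8 drops to a single bond. The whole change is written `O=[C:6]1[CH:1]=[C:8](c2ccccn2)[C@@H:2]1Cl>>O=[C:6]=[CH:1]/[C:8](c1ccccn1)=[CH:2]\Cl`.

The reactant, `O=[C:6]1[CH:1]=[C:8](c2ccccn2)[C@@H:2]1Cl`, is a four-membered carbocycle whose ring runs from C6 through C1, C8 and C2 back to C6. C6 is a ketone carbon and carries the oxygen outside the ring. C1 and C8 are the two alkene carbons of the ring. C1 carries one hydrogen and no other group. C8 carries a pyridyl group, attached through the pyridine carbon next to the ring nitrogen. C2 carries a chlorine atom and one hydrogen, and it is the one stereocentre of the molecule as drawn. Each of the four ring carbons is a reacting atom, so the oxygen, the pyridyl group and the chlorine all sit directly on reacting atoms.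

The product, `O=[C:6]=[CH:1]/[C:8](c1ccccn1)=[CH:2]\Cl`, is an isomer of the reactant, and the four-membered ring is gone. The same four carbons now form an open chain, with oxygen at one end and chlorine at the other. C6 carries two double bonds, one to oxygen and one to C1. C1 keeps its hydrogen. C8 keeps the pyridyl group, whose ring is unchanged as drawn, and stands between C1 and C2. C2 keeps its chlorine and its hydrogen and is now the end of the chain.

For this reaction's class there is a card, counted over 59 reactions that we computed ourselves; as drawn, each is an electrocyclic ring opening of a cyclobutenone to a vinylketene, and each has a path that joins its two ends; all of them are computed here along the path that forms the new stereogenic double bond in the (E) form, and have an aryl or hetaryl group as their varied group. Energies are electronic energies at ωB97M-V/def2-TZVP//B3LYP-D3(BJ)/def2-SVP in the gas phase; a barrier counts from the minimum at the reactant end of the path. Eight of ten barriers of the card lie between 24.1 kcal/mol and 37.2 kcal/mol; the median is 29.2 kcal/mol. The card's test on itself: each member is left out in turn and given the median of the others; the mean absolute error is 4.5 kcal/mol, and 20% of the estimates lie within two kcal/mol. The card's estimate for this reaction, made without it, comes to 29.1 kcal/mol. The barrier from the calculation itself is 34.8 kcal/mol. This barrier lies inside the span in which eight of ten of the card's barriers lie. The estimate is 5.7 kcal/mol too low; this miss is larger than the card's mean error, 4.5 kcal/mol. At the saddle point, C6-C2 measures 2.11 Å to 2.17 Å in eight of ten of the card's reactions, 2.13 Å by the card's estimate and 2.13 Å in the calculation. Judged by how far the bond changes have come, the transition state is central.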